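`Clc1ccc(S[C:4]([O:3][CH2:7][CH:5]=[CH2:1])=[S:2])cc1`

S2-C1 has to be made and O3-C7 has to be broken in `Clc1ccc(S[C:4]([O:3][CH2:7][CH:5]=[CH2:1])=[S:2])cc1>>Clc1ccc(S[C:4](=[O:3])[S:2][CH2:1][CH:5]=[CH2:7])cc1`. As drawn, from left to right, this step is a [3,3] rearrangement of an O-allylic thiono compound to the S-allylic thiolo compound, drawn as one step.

What is the molecule on the left? It is a dithiocarbonate. C4 carries a double bond to S2, a single bond to O3 and a single bond to a further sulfur atom. That further sulfur bears a benzene ring with a chlorine atom para to it. O3 bears an allyl group: C7 is the methylene carbon on oxygen, C5 is the middle carbon with its one hydrogen, and C1 is the terminal methylene carbon.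

What is the molecule on the right? It is also a dithiocarbonate, and C4 is now a carbonyl carbon with two sulfur atoms on it. One of them is S2, which bears the allyl group through C1, and C7 is now the terminal methylene carbon.

Which other bonds differ between the two drawings? C4-O3 rises to a double bond, and S2-C4 drops to a single bond. In the allyl chain, C7-C5 rises to a double bond, and C5-C1 drops to a single bond.

Reaction energies are differences between the reactant and the product, each at its lowest located minimum; both levels are run on one set of geometries, from B3LYP-D3(BJ)/def2-SVP; the comparison is of electronic energies in the gas phase. This step's reaction energy reads -12.0 kcal/mol at B3LYP-D3(BJ)/def2-SVP and -13.2 kcal/mol at ωB97M-V/def2-TZVP: a shift of -1.2 kcal/mol. In this class, with 344 steps counted, the shift has a median of -1.3 kcal/mol, eight of ten from -1.9 kcal/mol to -0.8 kcal/mol; this step is among those counted and lies inside that span. With a further step of this class in hand, the reaction energy at ωB97M-V/def2-TZVP is estimated as the one at B3LYP-D3(BJ)/def2-SVP less 1.3 kcal/mol, usually to within 0.6 kcal/mol, that span's farthest reach from its median; the margin is on the shift between the two levels alone, not on how accurate either level is. Worked on this step, -12.0 kcal/mol less 1.3 kcal/mol makes -13.3 kcal/mol; the value computed at ωB97M-V/def2-TZVP is -13.2 kcal/mol; the difference, 0.1 kcal/mol, is inside the margin.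

How often such an estimate holds was counted on some computed cases of the class; for further cases it may hold less often.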